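Look at what has to happen in `O=C1CC[N+:5](=[CH2:2])[N-:1]1.C[C:6]#[C:8]Br>>C[C:6]1=[C:8](Br)[CH2:2][N:5]2CCC(=O)[N:1]21`: you must make C2-C8 and N1-C6. C2-N5 drops to a single bond. C8-C6 starts as a triple bond and ends as a double bond. The methyl group stays on C6 and the bromine on C8. The product has two five-membered rings that share a nitrogen-nitrogen bond.

The step drawn here, read from left to right, is a 1,3-dipolar cycloaddition of an azomethine imine to an alkyne.

How high is the barrier of this step? In which kind of energy do you quote it, and counted from where?

Fix the terms for what comes: unless something else is named, an energy here is an electronic energy at ωB97M-V/def2-TZVP on geometries from B3LYP-D3(BJ)/def2-SVP in the gas phase and a barrier is counted from the separated molecules. In those terms the calculation gives a barrier of 8.6 kcal/mol above the separated molecules, in electronic energy at ωB97M-V/def2-TZVP//B3LYP-D3(BJ)/def2-SVP in the gas phase.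

What do you get once the vibrations enter? Zero-point energy brings you to a barrier of 9.7 kcal/mol above the separated molecules, in electronic energy with zero-point energy at ωB97M-V/def2-TZVP//B3LYP-D3(BJ)/def2-SVP in the gas phase. Enthalpy comes next, with a barrier of 9.3 kcal/mol above the separated molecules, in enthalpy at ωB97M-V/def2-TZVP//B3LYP-D3(BJ)/def2-SVP in the gas phase.

Then comes free energy, and here you find a barrier of 21.3 kcal/mol above the separated molecules, in free energy (harmonic, 1 atm) at ωB97M-V/def2-TZVP//B3LYP-D3(BJ)/def2-SVP in the gas phase. Now the shift itself: at B3LYP-D3(BJ)/def2-SVP in the gas phase, free energy (harmonic, 1 atm) in place of electronic energy raises the barrier, counted from the separated molecules, by 12.7 kcal/mol.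

Next, the soft vibrations. The treatment of low modes after Grimme gives each vibration an entropy between that of a harmonic oscillator and that of a free rotor, closer to the rotor the softer the vibration, while zero-point energy and enthalpy stay harmonic. With that treatment the step has a barrier of 21.8 kcal/mol above the separated molecules, in free energy (low modes after Grimme, 1 atm) at ωB97M-V/def2-TZVP//B3LYP-D3(BJ)/def2-SVP in the gas phase.

And the standard state? The harmonic treatment comes to a barrier of 19.4 kcal/mol above the separated molecules, in free energy (harmonic, 1 M) at ωB97M-V/def2-TZVP//B3LYP-D3(BJ)/def2-SVP in the gas phase. The treatment after Grimme comes to a barrier of 20.0 kcal/mol above the separated molecules, in free energy (low modes after Grimme, 1 M) at ωB97M-V/def2-TZVP//B3LYP-D3(BJ)/def2-SVP in the gas phase.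

Now turn to the zero. Where else can the count start? Here you find a barrier of 16.7 kcal/mol above the complex of the two partners, in electronic energy at ωB97M-V/def2-TZVP//B3LYP-D3(BJ)/def2-SVP in the gas phase. The free-energy count from the same complex is a barrier of 19.0 kcal/mol above the complex of the two partners, in free energy (harmonic, 1 atm) at ωB97M-V/def2-TZVP//B3LYP-D3(BJ)/def2-SVP in the gas phase.

How far apart do the two zeros lie? Counted from the complex of the two partners the barrier in electronic energy at B3LYP-D3(BJ)/def2-SVP in the gas phase is 9.9 kcal/mol higher than counted from the separated molecules. Keep basis-set superposition in mind: with a double-zeta basis, partners that sit close use each other's basis functions, so the complex and the saddle point both come out a few kcal/mol too low relative to the separated molecules.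

Where does the step lead? The step has a -56.2 kcal/mol reaction energy between the minima at the two ends of the path, in electronic energy at B3LYP-D3(BJ)/def2-SVP in the gas phase. It also has a -56.5 kcal/mol reaction energy between the minima at the two ends of the path, in electronic energy at ωB97M-V/def2-TZVP//B3LYP-D3(BJ)/def2-SVP in the gas phase.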